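Two bonds to make and two to break stand in the reaction `C[N:1](C)[CH2:5][C:3](C)(C)[O:4]N>>C[N:1](C)[C:3](C)(C)[CH2:5][O:4]N`: C3-N1 and C5-O4 form, C3-O4 and C5-N1 break. A carbon-nitrogen bond forms, a carbon-oxygen bond forms, a carbon-nitrogen bond breaks and a carbon-oxygen bond breaks: this step and the other members of its class, steps that start from one molecule, taken from two public data sets and computed anew, share this pattern of bonds. For the class it counts which bonds change and which of them share an atom, nothing else in the molecule; no member has more than 10 non-hydrogen atoms.

What is the starting molecule? It is an open chain with two nitrogen atoms and one oxygen atom, and it carries no formal charge. N1 is a tertiary amine nitrogen: it bears two methyl groups and the methylene carbon C5. C5 is bonded to C3, a carbon with no hydrogen on it, which bears two methyl groups and O4. O4 links C3 to an amino group, whose nitrogen has no label in the reaction.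

What is new in the product? C3-N1 is a new bond and C5-O4 is a new bond. C3 now bears N1 along with its two methyl groups, and the methylene carbon C5 bears O4 with its amino group. The product has the same atoms as the reactant, which makes the two isomers.

What shape do the reacting atoms take at the saddle point? They are N1, C5, O4 and C3, and there they form a ring of four atoms.

Geometries from B3LYP-D3(BJ)/def2-SVP; on them electronic energies in the gas phase, barriers from the minimum at the reactant end of the path. This step's barrier is 81.7 kcal/mol at B3LYP/def2-SVP and 81.2 kcal/mol at B3LYP-D3(BJ)/def2-SVP: it moves by -0.5 kcal/mol. In its class, 107 steps computed alike, the same change comes to -0.2 kcal/mol in the median and to between -0.8 kcal/mol and +0.3 kcal/mol in eight of ten: this step lies inside that span. In the median the class hardly moves, by -0.2 kcal/mol: what matters is the allowance; take the barrier at B3LYP/def2-SVP of a next step computed alike and add the median of its class; the barrier at B3LYP-D3(BJ)/def2-SVP should lie within 0.6 kcal/mol of that: it held in eight of ten or more of these steps. This step's own barriers, 81.7 kcal/mol at B3LYP/def2-SVP and 81.2 kcal/mol at B3LYP-D3(BJ)/def2-SVP, differ by 0.5 kcal/mol; the class's median added gives a sum of 81.5 kcal/mol, 0.3 kcal/mol away: within the allowance. The 107 steps counted include this step.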